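In `[H]/N=[C:5](/C)[O:3][CH:4]1O[CH:9]1C>>[H]/N=[C:5](/C)[CH:9](C)O[CH:4]=[O:3]`, the bond C9-C5 has to be made, and C4-C9 and C5-O3 have to be broken. The bonds that change in this step: a carbon-carbon bond forms, a carbon-carbon bond breaks, a carbon-oxygen bond breaks and a carbon-oxygen single bond becomes a double bond; the members of its class, steps that start from one molecule, drawn from two public data sets and recomputed here, share this pattern. The class takes in which changing bonds share an atom and leaves out all else in a structure; in size the members go up to 10 non-hydrogen atoms. What is the reactant? It is one neutral molecule, an imidate joined through O3 to an epoxide. Start at C5, the imine carbon. What does it carry? It has a double bond to a nitrogen bearing one hydrogen, a single bond to a methyl group and a single bond to O3. And on the other side of O3? There you meet C4, a carbon of the epoxide with one hydrogen of its own. The three-membered ring consists of C4, C9 and an unlabelled oxygen, and C9 bears a methyl group and one hydrogen. Where do the reacting atoms meet? At the saddle point, C4, O3, C5 and C9 form a ring of four atoms. What is new in the product? The epoxide ring is gone, and C4-O3 rises to a double bond. C4 is now the carbon of a formate ester, bonded through the former ring oxygen to C9. C5 now has C9 as its carbon neighbour in place of O3. Geometries from B3LYP-D3(BJ)/def2-SVP; on them electronic energies in the gas phase, barriers from the minimum at the reactant end of the path. This step's barrier is 74.5 kcal/mol at B3LYP/def2-SVP and 72.1 kcal/mol at B3LYP-D3(BJ)/def2-SVP: it moves by -2.4 kcal/mol. That move has a median of -1.2 kcal/mol in its class (107 steps computed alike) and runs from -2.2 kcal/mol to -0.3 kcal/mol in eight of ten: this step lies under the lower end of that span. For a next step computed alike expect the barrier at B3LYP-D3(BJ)/def2-SVP within 1.0 kcal/mol of its barrier at B3LYP/def2-SVP plus the class's median: of the steps counted, eight of ten or more bear that out. Taken as it is, this step's barrier at B3LYP/def2-SVP misses the one at B3LYP-D3(BJ)/def2-SVP by 2.4 kcal/mol; with the median added the sum reads 73.3 kcal/mol and misses by 1.2 kcal/mol: outside the allowance. This step belongs to the 107 steps counted.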